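`C[Se@@:6](=[O:2])[CH2:3]/[CH:7]=[CH:9]/c1cccc(C(F)(F)F)c1`

B: Put a cyclobutyl group on C9 where a 3-(trifluoromethyl)phenyl group stood: what becomes of the barrier, and which bond at the transition state carries a difference?

A: Start with the structures. The 3-(trifluoromethyl)phenyl member is `C[Se@@:6](=[O:2])[CH2:3]/[CH:7]=[CH:9]/c1cccc(C(F)(F)F)c1>>C[Se:6][O:2][C@@H:9](c1cccc(C(F)(F)F)c1)[CH:7]=[CH2:3]`. The cyclobutyl member goes from `C[Se@@:6](=[O:2])[CH2:3]/[CH:7]=[CH:9]/C1CCC1` to `[CH2:3]=[CH:7][C@@H:9]([O:2][Se:6]C)C1CCC1`. The group on C9 is the one thing that differs.

B: Walk me through what happens to the atoms.

A: Selenium carries a methyl group and the oxygen O2, and it holds the chain at C3. C3 is joined to C7, and C7 carries the double bond to C9. In the product the oxygen sits on C9, and selenium has left C3. C9-O2 forms and C3-Se6 breaks in the same step. C7-C3 rises to a double bond, and C9-C7 and Se6-O2 each drop to a single bond. At the transition state the reacting atoms form a ring of five atoms.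

B: And the group we changed sits where, relative to all this?

A: Directly on a reacting atom: C9 is the carbon that receives the new bond to oxygen. C3 connects to C9 through C7.

B: That leaves several questions open. Does the barrier move at all? Does the bond at C9 respond, or the bond at C3? Do selenium and oxygen carry different charges? Where does each member end?

A: Energies come in here. What follows is electronic energy at ωB97M-V/def2-TZVP on geometries from B3LYP-D3(BJ)/def2-SVP in the gas phase, with each barrier counted from the minimum at the reactant end of the path, wherever nothing else is named. For the barrier, from the 3-(trifluoromethyl)phenyl member to the cyclobutyl member the barrier in electronic energy above the minimum at the reactant end of the path at ωB97M-V/def2-TZVP//B3LYP-D3(BJ)/def2-SVP in the gas phase goes down by 1.3 kcal/mol, from 16.4 kcal/mol to 15.1 kcal/mol.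

B: Now the transition states, bond by bond. Begin with C9-O2, on the carbon that bears the group.

A: By bond order is meant the Wiberg bond order in the IAO basis, by charge the IAO charge, at B3LYP-D3(BJ)/def2-SVP. Starting from that bond and the carbon ends of the chain, the two members are about the same in the share of its change in bond order that C9-O2 has made, the charge on C9 and the charge on C3, all at the transition state.

B: And the bond that breaks, C3-Se6?

A: Here the calculation separates them: the share of its change in bond order that C3-Se6 has made at the transition state of the 3-(trifluoromethyl)phenyl member, 56%, is larger than that at the transition state of the cyclobutyl member, 48%.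

B: Within the 3-(trifluoromethyl)phenyl member, how do the two drawn bonds stand against each other?

A: In that member, C3-Se6 is further along than C9-O2 at the transition state of the 3-(trifluoromethyl)phenyl member.

B: What about the charges on Se6 and O2?

A: The 3-(trifluoromethyl)phenyl member has a charge of 0.72 e on Se6 at the transition state of the 3-(trifluoromethyl)phenyl member and a charge of -0.72 e on O2. The cyclobutyl member has a charge of 0.74 e on Se6 at the transition state of the cyclobutyl member and a charge of -0.74 e on O2.

B: Where does each step end?

A: At the product minima, the reaction energy in electronic energy between the minima at the two ends of the path at ωB97M-V/def2-TZVP//B3LYP-D3(BJ)/def2-SVP in the gas phase for the 3-(trifluoromethyl)phenyl member, -12.3 kcal/mol, is higher than that for the cyclobutyl member, -15.8 kcal/mol.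

B: One last check: how do the barriers read with the method that supplied the geometries?

A: The 3-(trifluoromethyl)phenyl member comes to an 8.2 kcal/mol barrier in electronic energy above the minimum at the reactant end of the path at B3LYP-D3(BJ)/def2-SVP in the gas phase for the 3-(trifluoromethyl)phenyl member. The cyclobutyl member comes to a 7.7 kcal/mol barrier in electronic energy above the minimum at the reactant end of the path at B3LYP-D3(BJ)/def2-SVP in the gas phase for the cyclobutyl member.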